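All four paths start from the same two molecules, the diene `C/[CH:5]=[CH:9]/[CH:8]=[CH:2]/Cl` and the aldehyde `Fc1cccc(C[CH:4]=[O:1])c1`, and all four end in a six-membered ring that holds one oxygen and one carbon-carbon double bond. Read the diene from end to end: C5 carries the methyl group, C9 and C8 stand in the middle, and C2 carries the chlorine. In the aldehyde, C4 is double-bonded to O1 and carries the fluorobenzyl group. Every path takes the same shape in its drawing. Two bonds form in one step, C8-C9 rises to a double bond, C2-C8 and C5-C9 drop to single bonds, and C4-O1 drops to a single bond. At the transition state the reacting atoms form a ring of six atoms.

The fork lies in which end of the diene meets which end of the aldehyde. On paths 4 and 3, C2-C4 forms and C5-O1 forms. On paths 1 and 2, C5-C4 forms and C2-O1 forms, and C2 then carries both chlorine and oxygen. Each pairing comes in two forms: path 4 is exo and path 3 endo, path 1 is endo and path 2 exo. Path 4 leads to `C[C@@H:5]1[CH:9]=[CH:8][C@H:2](Cl)[C@@H:4](Cc2cccc(F)c2)[O:1]1` and path 3 to `C[C@@H:5]1[CH:9]=[CH:8][C@H:2](Cl)[C@H:4](Cc2cccc(F)c2)[O:1]1`, two rings that differ at C4. Path 1 leads to `C[C@@H:5]1[CH:9]=[CH:8][C@H:2](Cl)[O:1][C@@H:4]1Cc1cccc(F)c1` and path 2 to `C[C@H:5]1[CH:9]=[CH:8][C@@H:2](Cl)[O:1][C@@H:4]1Cc1cccc(F)c1`, two rings that differ at C5 and C2.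

How far has each new bond come at each transition state? How high is each barrier? What separates the four saddle points?

A word on terms: by bond order is meant the Wiberg bond order in the IAO basis, by charge the IAO charge, at B3LYP-D3(BJ)/def2-SVP. Take path 4: C2-C4 has covered 47% of the way to its product bond order at the transition state of path 4, and C5-O1 has covered 36% of the way to its product bond order. Path 3 makes the same pair of bonds: C2-C4 has covered 50% of the way to its product bond order at the transition state of path 3, and C5-O1 has covered 35% of the way to its product bond order. On the other pairing, C5-C4 has covered 49% of the way to its product bond order at the transition state of path 2, and C2-O1 has covered 34% of the way to its product bond order. Then path 1: C5-C4 has covered 53% of the way to its product bond order at the transition state of path 1, and C2-O1 has covered 30% of the way to its product bond order.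

Now the heights. Unless the sentence names something else, read every energy as electronic energy at ωB97M-V/def2-TZVP on geometries from B3LYP-D3(BJ)/def2-SVP in the gas phase and every barrier as measured from the separated molecules. Each path has its barrier: in rising order of the barrier in electronic energy above the separated molecules at ωB97M-V/def2-TZVP//B3LYP-D3(BJ)/def2-SVP in the gas phase: path 3, 19.5 kcal/mol, and path 4, 20.2 kcal/mol, about the same; path 1, 22.7 kcal/mol; path 2, 24.2 kcal/mol. For the two paths that make C2-C4, the barrier in electronic energy above the separated molecules at ωB97M-V/def2-TZVP//B3LYP-D3(BJ)/def2-SVP in the gas phase of path 3 and that of path 4 lie 0.7 kcal/mol apart, which counts as about the same. Path 3 and path 4 lie too close to name a winner. Set against path 3, the barrier in electronic energy above the separated molecules at ωB97M-V/def2-TZVP//B3LYP-D3(BJ)/def2-SVP in the gas phase of path 1 lies 3.2 kcal/mol above that of path 3, and the barrier in electronic energy above the separated molecules at ωB97M-V/def2-TZVP//B3LYP-D3(BJ)/def2-SVP in the gas phase of path 2 lies 4.7 kcal/mol above that of path 3.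

What sets the saddle points apart? Where along each path do they stand? The transition state is central in all four paths. How do the two new bonds of path 1 stand to each other? At the transition state of path 1, C5-C4 is further along than C2-O1. Next, the diene carbon that meets C4. On the pairing of paths 4 and 3, the calculation has -0.17 e on C2 at the transition state of path 4 and -0.16 e on C2 at the transition state of path 3. On the other pairing, the optimised structures carry -0.13 e on C5 at the transition state of path 1 and -0.14 e on C5 at the transition state of path 2.

Then the ring products themselves: in rising order of the reaction energy in electronic energy between the separate, relaxed molecules of the two sides at ωB97M-V/def2-TZVP//B3LYP-D3(BJ)/def2-SVP in the gas phase: path 2, -32.3 kcal/mol; path 3, -30.5 kcal/mol, and path 4, -30.5 kcal/mol, about the same; path 1, -27.1 kcal/mol. Does the reaction energy go along with the barrier here? Among the four paths, in three of the five pairs that differ in both, the lower barrier in electronic energy above the separated molecules at ωB97M-V/def2-TZVP//B3LYP-D3(BJ)/def2-SVP in the gas phase goes with the higher reaction energy between the separate, relaxed molecules of the two sides, in the other two with the lower: the two do not go one way together.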